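A: The problem is this step: `[O-][C:7]1=[CH:1][O+:6]=[CH:2][C@H]1[CH3:9]>>O=[C:7]1[C@@H]2[CH2:9][C@@H:2]2[O:6][CH2:1]1`. How high is the barrier, and what is the reaction energy? On the convention: unless something else is named, an energy here is an electronic energy with zero-point energy at B97-D3/def2-mSVP in the gas phase, and a barrier is counted from the reactant as the data set optimised it. The saddle point and the energies at B97-D3/def2-mSVP come from the data set of Grambow, Pattanaik and Green, which checked that the motion of the imaginary mode fits the bonds that change and reports no path followed down from the saddle point; ours, on the data set's geometries, are the bond orders, the charges and any energy named at B3LYP-D3(BJ)/def2-SVP. The data set lists this step in the opposite direction: the side told here as the reactant is the one that it lists as the product, and the barrier told here is counted from the data set's own energies of the saddle point and of that side.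

B: Read me the structures before any number.

A: The reactant `[CH3:9][C@@H]1[CH:2]=[O+:6][CH:1]=[C:7]1[O-]` is one five-membered ring. O6 carries the formal positive charge and sits between C1 and C2. C7 carries the exocyclic oxygen with the formal negative charge and is drawn with a double bond to C1. The fifth ring atom is the stereocentre, and it bears the methyl group, C9 with H9.

B: And the product?

A: The product `O=[C:7]1[CH2:1][O:6][C@H:2]2[CH2:9][C@@H]12` has no formal charges. C7 is a carbonyl carbon, C1 is a methylene group next to O6, and C9 is a methylene group bonded to C2. With the old stereocentre, C2 and C9 make a three-membered ring fused to the five-membered one.

B: So which bonds change?

A: C9-H9 breaks, C1-H9 forms, and C2-C9 forms. As drawn, O6-C2 drops to a single bond, C7-C1 drops to a single bond, and the bond from C7 to the exocyclic oxygen rises to a double bond.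

B: H9 belongs to the methyl group, and C1 is on the other side of the ring. What kind of transition state handles all three bonds?

A: In the calculation there is one saddle point for the whole step, and its reacting atoms form a ring of five atoms. The open questions are where H9 sits between its two carbons, how close C9 is to C2, and how far each bond has changed.

B: Distances, then.

A: The saddle point shows 1.50 Å for C9-H9 and 2.05 Å for C2-C9 and 1.41 Å for C1-H9 at the transition state. For scale, the calculation gives C9-H9 measuring 1.10 Å in the reactant as the data set optimised it. On the other side it gives C2-C9 measuring 1.49 Å in the product as the data set optimised it and C1-H9 measuring 1.10 Å.

B: What do you mean by bond order before you quote one?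

A: Here by bond order is meant the Wiberg bond order in the IAO basis, by charge the IAO charge, at B3LYP-D3(BJ)/def2-SVP on the data set's geometries. For the hydrogen the calculation gives a C9-H9 bond order of 0.42 at the transition state and a C1-H9 bond order of 0.49.

B: Which of the two bonds to H9 has changed further?

A: On that, at the transition state, C9-H9 and C1-H9 are about equally far along. In shares, C9-H9 stands at 56% of its change in bond order at the transition state, and C1-H9 stands at 53% of its change in bond order.

B: And the ring closure?

A: There C2-C9 stands at 41% of its change in bond order. Beside the new bond to hydrogen, the bond order of C1-H9 at the transition state, 0.49, is larger than that of C2-C9, 0.41.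

B: What of the two ring bonds drawn as double in the reactant?

A: The calculation gives an O6-C2 bond order of 1.25 at the transition state and a C7-C1 bond order of 1.03.

B: Where does that place the saddle point overall?

A: Over the set, the three forming and breaking bonds have made 50% of their change in bond order on average, and the transition state is central.

B: Does H9 carry charge of its own there?

A: The calculation puts 0.15 e on H9 at the transition state, with -0.42 e on C9.

B: Now the height.

A: The calculation gives a 46.5 kcal/mol barrier in electronic energy with zero-point energy at B97-D3/def2-mSVP in the gas phase (above the reactant as the data set optimised it).

B: And between the two sides?

A: It gives a reaction energy in electronic energy with zero-point energy at B97-D3/def2-mSVP in the gas phase (between the two sides as the data set optimised them) that comes to -14.0 kcal/mol.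

B: The way back?

A: That comes out as a reverse barrier of 60.6 kcal/mol in electronic energy with zero-point energy at B97-D3/def2-mSVP in the gas phase (above the product as the data set optimised it).

The answer: a barrier of 46.5 kcal/mol in electronic energy with zero-point energy at B97-D3/def2-mSVP in the gas phase (above the reactant as the data set optimised it); a reaction energy of -14.0 kcal/mol in electronic energy with zero-point energy at B97-D3/def2-mSVP in the gas phase (between the two sides as the data set optimised them).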